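The step as drawn is `CO[C@:10]12[CH:11]=[CH:3][C@H:5]([O:9][C:8]1=O)[CH:2]=[C:4]2OC>>CO[c:10]1[cH:11][cH:3][cH:5][cH:2][c:4]1OC.O=[C:8]=[O:9]`: the bridgehead C10 carries a methoxy group, its neighbour C4 carries the second methoxy group, the other bridgehead C5 carries one hydrogen, and C8 is a carbonyl carbon.

As drawn, from left to right, this step is a retro-Diels-Alder loss of carbon dioxide from the bicyclic adduct of a 2-pyrone and an alkyne.

On the left stands one molecule, `CO[C@:10]12[CH:11]=[CH:3][C@H:5]([O:9][C:8]1=O)[CH:2]=[C:4]2OC`, a bicyclic lactone: C10 and C5 are linked by three bridges of two atoms each, the alkene unit C11-C3, the enol ether unit C4-C2 and the ester unit C8-O9. On the right stand two molecules: `CO[c:10]1[cH:11][cH:3][cH:5][cH:2][c:4]1OC`, a benzene ring with methoxy groups on the neighbouring carbons C10 and C4, and `O=[C:8]=[O:9]`, carbon dioxide, which holds C8 and O9.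

Two bonds break: C10-C8, which ties the carbonyl carbon to the methoxy-bearing bridgehead, and C5-O9, which ties the ester oxygen to the other bridgehead. No new bond joins two atoms that were apart on the left; what is new lies in bonds already there. O9-C8 rises to a double bond. C10-C11, C10-C4, C3-C5 and C5-C2, each drawn single on the left, gain double-bond character in the benzene ring, and C11-C3 and C4-C2, each drawn double on the left, become bonds of that same ring.

The geometries, the harmonic frequencies and the energies all come from one level, B3LYP-D3(BJ)/def2-SVP in the gas phase; in this class one molecule becomes two; a reaction energy here is the product side's energy less the reactant side's, taken between the separate, relaxed molecules of the two sides; 298.15 K, every species an ideal gas at 1 atm. In electronic energy the reaction energy is -48.9 kcal/mol, in free energy -61.4 kcal/mol: this step's correction comes to -12.5 kcal/mol. The entropy term alone comes to -11.8 kcal/mol: two molecules move and turn freely where one did, and what was vibration is now free motion; zero-point energy and thermal enthalpy make up the other -0.7 kcal/mol of the correction. Over 8,144 computed steps of every class in which one molecule becomes two (up to 24 non-hydrogen atoms), the median of the corrections is -15.1 kcal/mol and four in five fall between -17.1 kcal/mol and -13.3 kcal/mol; for a similar step of a class not counted here: take 15.1 kcal/mol off its electronic reaction energy; margin 2.0 kcal/mol. That margin comes from the steps counted, most of which lose a small molecule, and does not hold for every class: many steps that split a molecule take off about 18 kcal/mol. In this class by itself 367 steps are counted: a median correction of -13.5 kcal/mol, with four in five from -14.4 kcal/mol to -12.9 kcal/mol; this step's own correction lies over that range. The finer rule puts the reaction energy in free energy of a further step of the class at its electronic reaction energy less 13.5 kcal/mol, margin 0.9 kcal/mol (how far that range reaches from its median); such a margin covers the correction alone and says nothing of how accurate either reaction energy is. On this step, by the count of molecules alone, -48.9 kcal/mol less 15.1 kcal/mol gives -64.0 kcal/mol, 2.6 kcal/mol from the computed -61.4 kcal/mol: outside the count's margin of 2.0 kcal/mol. By the class's rule the estimate is -48.9 kcal/mol less 13.5 kcal/mol, or -62.4 kcal/mol: a gap of 1.0 kcal/mol to the computed -61.4 kcal/mol, outside that rule's margin of 0.9 kcal/mol; of the two the class's rule lands nearer.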